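`[CH:1]#[N+:7][S-:9].CS[CH:8]=[CH2:3]>>CS[C@H:8]1[CH:1]=[N:7][S:9][CH2:3]1`

`C1COC([C:1]#[N+:7][S-:9])O1.CS[CH:8]=[CH2:3]>>CS[C@@H:8]1[C:1](C2OCCO2)=[N:7][S:9][CH2:3]1`

The two reactions drawn here belong to one class: read from left to right, each is a 1,3-dipolar cycloaddition of a nitrile sulfide to an alkene.

The alkene stays the same in both: methyl vinyl sulfide, with a methylthio group on C8 and a bare methylene end at C3. The reacting chain of the dipole stays the same as well: C1, N7 and S9 in a row, drawn with a triple bond C1-N7, a positive charge on N7 and a negative charge on S9. In the hydrogen member, C1 carries a hydrogen. In the 1,3-dioxolan-2-yl member, that hydrogen is replaced by a 1,3-dioxolan-2-yl group. This group is a saturated five-membered ring with two oxygens. It stands on C1 through the ring carbon between those oxygens. In both reactions, C1-C8 forms and S9-C3 forms, and no bond breaks as drawn. C8-C3 drops to a single bond, and C1-N7 is drawn as a double bond in the product. The one changed group therefore sits directly on an atom of a new bond, C1. Each product is a five-membered ring with sulfur and nitrogen side by side. In these rings, C1 keeps its hydrogen or its 1,3-dioxolan-2-yl group, C8 keeps the methylthio group, and C3 is bonded to S9.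

The zero of both barriers is the separated molecules; the numbers compared are barriers at B3LYP-D3(BJ)/def2-SVP in the gas phase; one set of geometries, from B3LYP-D3(BJ)/def2-SVP, serves both kinds of energy, and the harmonic frequencies come from there too; gaps of 1.0 kcal/mol or less are left uncalled; for the free energies every molecule counts as an ideal gas at 1 atm and 298.15 K; at the saddle point the two molecules move as one: of two molecules' translation and rotation only one molecule's is left, and the free energy counts that loss where the electronic energy does not.

In electronic energy the barrier is 5.9 kcal/mol for the hydrogen member and 2.9 kcal/mol for the 1,3-dioxolan-2-yl member; the 1,3-dioxolan-2-yl member's is the lower by 3.0 kcal/mol.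

In free energy, the hydrogen member has a barrier of 17.8 kcal/mol and the 1,3-dioxolan-2-yl member one of 16.3 kcal/mol; the gap is 1.5 kcal/mol, and the lower barrier is the 1,3-dioxolan-2-yl member's.

The hydrogen member's barrier moves by +11.9 kcal/mol from electronic energy to free energy, the 1,3-dioxolan-2-yl member's by +13.4 kcal/mol; the gap between the two, counted as the 1,3-dioxolan-2-yl member's barrier less the hydrogen member's, changes from -3.0 kcal/mol to -1.5 kcal/mol, by 1.5 kcal/mol.

Across 522 counted pairs of 364 reactions in this class, 13.0 kcal/mol is the median size of a barrier's move and 0.5 kcal/mol that of a gap's; eight of ten gaps move by 1.0 kcal/mol or less; where the gap is called in electronic energy, in 284 pairs, the order holds in free energy in 229, turns in 1 and is too close to call in 54; the count takes in this pair too.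

As for a further pair of this class, the estimate of the gap in free energy is the gap in electronic energy, to within 1.0 kcal/mol in eight cases of ten; a barrier by itself moves by 13.0 kcal/mol in the median, at least twice as far as a gap (0.5 kcal/mol); how true the harmonic treatment is lies outside these numbers.

With 1.5 kcal/mol, the move of this pair's gap lies beyond the allowance of 1.0 kcal/mol; the pair's order holds: the 1,3-dioxolan-2-yl member has the lower barrier in electronic energy and in free energy.

How often such an estimate holds was counted on some computed cases of the class; for further cases it may hold less often.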